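`O=C(C(F)(F)F)/[CH:4]=[S+:8]/[O-:5].FC(F)(F)C[C:7]#[CH:1]`

The sulfine carbon C4 carries one hydrogen and a carbonyl group, and the carbon of that carbonyl group bears a trifluoromethyl group. C4 is double-bonded to S8, which holds a formal positive charge, and S8 is joined to O5, which holds a formal negative charge. In the alkyne, the terminal carbon C1 carries one hydrogen, and the inner carbon C7 carries a methylene group that ends in a trifluoromethyl group. The step as drawn is `O=C(C(F)(F)F)/[CH:4]=[S+:8]/[O-:5].FC(F)(F)C[C:7]#[CH:1]>>O=C(C(F)(F)F)[C@H:4]1[S:8][O:5][CH:1]=[C:7]1CC(F)(F)F`. Two bonds form, C4-C7 and O5-C1. C4-S8 drops to a single bond, and the triple bond C7-C1 becomes a double bond in the product. C4, S8, O5, C1 and C7 thus make up a ring of five atoms in the product. As drawn, from left to right, this step is a 1,3-dipolar cycloaddition of a sulfine (a thiocarbonyl oxide) to an alkyne. This sulfine has two forms, and this step starts from the one with the larger group on carbon across from the oxygen; its barrier and reaction energy count from that form alone.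

At the saddle point the reacting atoms form a ring of five atoms, and the arrangement is s-trans: the carbonyl group on C4 has its oxygen on the side of its bond to C4 away from the double bond C4-S8. That saddle point and the minima on both sides were optimised at B3LYP-D3(BJ)/def2-SVP, and every other level here is a single point on those geometries. How high does the saddle point stand above the separated molecules? How far does that height differ from level to level on the same structures, and what becomes of the reaction energy? The setting, unless another is named: electronic energy, B3LYP-D3(BJ)/def2-SVP, the gas phase, with a barrier measured from the separated molecules.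

Take the two other levels in turn. Going from B3LYP-D3(BJ)/def2-SVP to B3LYP/6-31G(d)//B3LYP-D3(BJ)/def2-SVP, in electronic energy in the gas phase, raises the barrier, counted from the separated molecules, by 8.1 kcal/mol. Next, going from B3LYP-D3(BJ)/def2-SVP to ωB97X-D/def2-TZVP//B3LYP-D3(BJ)/def2-SVP, in electronic energy in the gas phase, raises the barrier, counted from the separated molecules, by 14.7 kcal/mol. As for the barriers themselves, level after level on the same structures (the saddle point and the minima on both sides, from B3LYP-D3(BJ)/def2-SVP), the barrier in electronic energy above the separated molecules in the gas phase reads 10.7 kcal/mol at B3LYP-D3(BJ)/def2-SVP, 18.8 kcal/mol at B3LYP/6-31G(d) and 25.4 kcal/mol at ωB97X-D/def2-TZVP.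

The product side remains. The closure of the ring carries a reaction energy of -65.8 kcal/mol in electronic energy between the separate, relaxed molecules of the two sides at B3LYP-D3(BJ)/def2-SVP in the gas phase. The same structures give a reaction energy of -56.1 kcal/mol in electronic energy between the separate, relaxed molecules of the two sides at B3LYP/6-31G(d)//B3LYP-D3(BJ)/def2-SVP in the gas phase. The last entry for this step is a reaction energy of -51.1 kcal/mol in electronic energy between the separate, relaxed molecules of the two sides at ωB97X-D/def2-TZVP//B3LYP-D3(BJ)/def2-SVP in the gas phase.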